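Bonds to track, by label, in `N#C[C:6]1=[C:1](C#N)[C@H:2]2[CH2:9][CH2:3][C@@H:5]1[CH:11]=[C:7]2c1ccccc1>>N#C[c:6]1[c:1](C#N)[cH:2][c:7](-c2ccccc2)[cH:11][cH:5]1.[CH2:9]=[CH2:3]`: C2-C9 and C5-C3 are the two that break, and no bond forms between atoms that were apart. As drawn, from left to right, this step is a retro-Diels-Alder loss of an alkene from a bicyclooctadiene to an arene.

The reactant, `N#C[C:1]1=[C:6](C#N)[C@H:5]2[CH:11]=[C:7](c3ccccc3)[C@@H:2]1[CH2:9][CH2:3]2`, is a single bicyclic molecule with two bridgehead carbons, C2 and C5, each carrying one hydrogen. Three two-carbon bridges run between those bridgeheads. One bridge is C1 and C6, joined by a drawn double bond, and each of these two carbons bears a cyano group; C1 sits on C2 and C6 on C5. The second bridge is C7 and C11, also joined by a drawn double bond: C7 sits on C2 and bears the phenyl group, while C11 sits on C5 and carries one hydrogen. The third bridge is saturated, two methylene carbons, with C9 on C2 and C3 on C5. Any two bridges make a six-membered ring as drawn, which gives three such rings. The ring of C1, C2, C7, C11, C5 and C6 holds both double bonds.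

Breaking C2-C9 and C5-C3 takes off the saturated bridge in one piece as ethene, `[CH2:9]=[CH2:3]`, and C3-C9 rises to a double bond. What remains is the new benzene ring of `N#C[c:6]1[cH:5][cH:11][c:7](-c2ccccc2)[cH:2][c:1]1C#N`: C2-C1, C2-C7, C6-C5 and C5-C11 gain double-bond character, and C1-C6 and C11-C7 are now ring bonds of the arene. C2 and C5 now bear just their hydrogens as ring positions, the two cyano groups are neighbours on C1 and C6, and the phenyl group on C7 stands across the ring from C6.

On geometries from B3LYP-D3(BJ)/def2-SVP throughout: electronic energies in the gas phase, with barriers from the reactant at its lowest located minimum. At B3LYP/def2-SVP this step's barrier is 32.2 kcal/mol, at B3LYP-D3(BJ)/def2-SVP 30.8 kcal/mol: a move by -1.4 kcal/mol. Over 78 steps of the class, computed alike, that change has a median of -1.0 kcal/mol; its middle eight tenths run from -1.5 kcal/mol to -0.8 kcal/mol: this step lies inside that span. In eight of ten or more of these steps the class's median, added to the barrier at B3LYP/def2-SVP, gave the barrier at B3LYP-D3(BJ)/def2-SVP to within 0.5 kcal/mol: on a next step of the class computed alike allow for that much. Tried on this step: 31.2 kcal/mol expected, 30.8 kcal/mol found at B3LYP-D3(BJ)/def2-SVP: off by 0.4 kcal/mol, inside the allowance.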